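`C[N:8]([C:1](C1OCCO1)=[O:6])[Si:9](C)(C)C`

A: On seeing the structures, the forecaster thought that Si9 would already be held close to O6 by the amide framework.

B: Which structures are these, exactly?

A: This pair, read from left to right: `C[N:8]([C:1](C1OCCO1)=[O:6])[Si:9](C)(C)C>>C/[N:8]=[C:1](\C1OCCO1)[O:6][Si:9](C)(C)C`.

B: Read them for me before anything else. What is bonded to what on each side?

A: On the left, Si9 sits on N8 with its three methyl groups, N8 also bears a methyl group, and C1 carries a double bond to O6 along with the ring that holds two oxygen atoms. On the right, Si9 sits on O6, N8 keeps its methyl group, and C1 has a double bond to N8.

B: Which bonds must change, then?

A: Si9-O6 forms and Si9-N8 breaks, while N8-C1 rises to a double bond and C1-O6 drops to a single bond. The step drawn here, read from left to right, is a 1,3-shift of a silyl group from nitrogen to oxygen.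

B: What did the forecaster make of the moment of transfer?

A: The forecaster pictured silicon bridged between N8 and O6. It expected silicon to be effectively five-coordinate at that point, with the three methyl groups spread around it and the nitrogen and oxygen roughly apical.

B: How far along would that point be?

A: The forecaster expected the two forms to be close in energy. It concluded that the transition state should sit roughly midway, with silicon about equally detached from N8 and attached to O6.

B: And its height?

A: The forecaster expected three costs to make up the barrier: the bridged arrangement, partial loss of amide conjugation and the constrained geometry at silicon.

B: The lengths?

A: The Si9-N8 bond should be stretched beyond a normal single bond. The Si9-O6 distance should be close to that, and it should be slightly shorter because silicon should bind oxygen more tightly.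

B: Now the calculation. What sort of point does it find?

A: The saddle point carries a single imaginary frequency of 170i cm-1. The path runs in two stages through a single transition state, with no minimum between them.

B: Which atoms carry that mode?

A: Of the stretching of the two forming and breaking bonds in the imaginary mode, Si9-O6 makes up 57%. Of the stretching of the two forming and breaking bonds in the imaginary mode, Si9-N8 makes up 43%.

B: Take the departing bond. What is its length on the left?

A: The calculation has Si9-N8 measuring 1.82 Å at the reactant end of the path. The transition state then has Si9-N8 measuring 2.06 Å at the transition state. The forecast of 2.05 Å for Si9-N8 is 0.01 Å shorter than the calculated value and counts as a hit.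

B: And the incoming one?

A: The optimised transition state has Si9-O6 measuring 2.00 Å. The forecast of 2.00 Å for Si9-O6 is exactly the calculated value and counts as a hit. The product end of the path shows Si9-O6 measuring 1.72 Å at the product end of the path.

B: What are the bond orders at the saddle point?

A: The bond orders are of Wiberg's kind, in the IAO basis and the charges are IAO charges, at B3LYP-D3(BJ)/def2-SVP. The two bonds at silicon show Si9-O6 with a bond order of 0.40 at the transition state and Si9-N8 with a bond order of 0.44. The two bonds at C1 show N8-C1 with a bond order of 1.55 and C1-O6 with a bond order of 1.30.

B: And the charges on the three atoms that handle the silyl group?

A: The calculation places a charge of 1.19 e on Si9 at the reactant end of the path and then a charge of 1.21 e on Si9 at the transition state. Beside that stand a charge of -0.42 e on N8 at the reactant end of the path and then a charge of -0.34 e on N8 at the transition state. Then come a charge of -0.50 e on O6 at the reactant end of the path and a charge of -0.55 e on O6 at the transition state.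

B: How far has the transfer come at the saddle point, then?

A: Si9-O6 stands at 56% of its change in bond order, and Si9-N8 stands at 43% of its change in bond order. On average the two forming and breaking bonds stand at 49% of their change in bond order, alongside a synchronicity of 0.87 at the transition state. The blind forecast that the transition state would be central holds: this is a central transition state.

B: Now the energies. What is their footing?

A: Barriers are counted from the reactant at its lowest located minimum; unless something else is named they are given in free energy (harmonic, 1 atm), in the gas phase, at ωB97M-V/def2-TZVP//B3LYP-D3(BJ)/def2-SVP. The step carries a 1.1 kcal/mol reaction energy in free energy (harmonic, 1 atm) between the separate, relaxed molecules of the two sides at ωB97M-V/def2-TZVP//B3LYP-D3(BJ)/def2-SVP in the gas phase.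

B: Before the height itself, does the medium move it?

A: Going from the gas phase to a conductor-like polarizable continuum model of acetonitrile at B3LYP-D3(BJ)/def2-SVP, in electronic energy, raises the barrier, counted from the reactant at its lowest located minimum, by 1.4 kcal/mol. Going from the gas phase to the SMD (solvation model based on density) continuum model of toluene at B3LYP-D3(BJ)/def2-SVP, in electronic energy, moves the barrier, counted from the reactant at its lowest located minimum, by 0.2 kcal/mol, which counts as about the same.

B: And the height?

A: In the calculation, with the saddle point and the minima on both sides kept as optimised at B3LYP-D3(BJ)/def2-SVP, the barrier in free energy (harmonic, 1 atm) above the reactant at its lowest located minimum in the gas phase comes to 17.9 kcal/mol at B3LYP-D3(BJ)/def2-SVP, 17.6 kcal/mol at M06-2X/def2-TZVP, 16.6 kcal/mol at PBE0-D3(BJ)/def2-SVP, 15.7 kcal/mol at PBE0-D3(BJ)/def2-TZVP and 16.0 kcal/mol at ωB97M-V/def2-TZVP. The blind forecast of 24.0 kcal/mol for the barrier in free energy (harmonic, 1 atm) above the reactant at its lowest located minimum at ωB97M-V/def2-TZVP//B3LYP-D3(BJ)/def2-SVP in the gas phase lies 8.0 kcal/mol over the calculated value.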